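`C=C[C:3]([CH:9]=[CH2:4])=[O:7].C1[CH:1]=[CH:5]1`

C4-C1 and O7-C5 are the two bonds you have to make here, and none has to break outright, as you can read off the labels in `C=C[C:3]([CH:9]=[CH2:4])=[O:7].C1[CH:1]=[CH:5]1>>C=C[C:3]1=[CH:9][CH2:4][C@@H:1]2C[C@@H:5]2[O:7]1`. As drawn, from left to right, this step is a hetero-Diels-Alder reaction of a heterodiene with an alkene.

What are the two molecules? The one on the left, `C=C[C:3](=[O:7])[CH:9]=[CH2:4]`, is divinyl ketone: a carbonyl carbon C3, doubly bonded to the oxygen O7 and carrying two vinyl groups. One of these vinyl groups reacts, the one made of C9 and its methylene end C4, so the heterodiene is the chain O7, C3, C9, C4, with a double bond at each end. The other vinyl group carries no labels and stays on C3. The one on the right, `[CH:5]1=[CH:1]C1`, is cyclopropene: a ring of three carbons in which C1 and C5 share the double bond, each bearing one hydrogen, and an unlabelled methylene carbon closes the ring.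

What happens to the bonds already there? C1-C5 drops to a single bond. C3-O7 drops to a single bond as well, and so does C4-C9, while C9-C3 rises to a double bond, all in the same step.

And what is new in the product, `C=C[C:3]1=[CH:9][CH2:4][C@@H:1]2C[C@@H:5]2[O:7]1`? It has a six-membered ring of O7, C3, C9, C4, C1 and C5, which shares C1-C5 with the three-membered ring. O7 is now an ether oxygen between C3 and C5, and C3 bears the vinyl group, O7 and the double bond to C9.

Counted from the separated molecules: electronic energies, gas phase, geometries from B3LYP-D3(BJ)/def2-SVP throughout. This step's barrier reads 4.3 kcal/mol at B3LYP-D3(BJ)/def2-SVP and 7.1 kcal/mol at B3LYP-D3(BJ)/def2-TZVP, a move by +2.8 kcal/mol. The class's own record, 153 steps computed alike: a median move of +3.8 kcal/mol, eight of ten from +3.0 kcal/mol to +4.5 kcal/mol: this step lies under the lower end of that span. In eight of ten or more of these steps the class's median, added to the barrier at B3LYP-D3(BJ)/def2-SVP, gave the barrier at B3LYP-D3(BJ)/def2-TZVP to within 0.8 kcal/mol: on a next step of the class computed alike allow for that much. This step's own sum, 8.1 kcal/mol, misses its barrier at B3LYP-D3(BJ)/def2-TZVP by 1.0 kcal/mol: more than the allowance.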